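Which bonds change in `CC(=O)c1ccc([C:6](=[CH2:8])[CH2:7][O:1][C:2](C)=[S:9])cc1>>CC(=O)c1ccc([C:6]([CH2:8][S:9][C:2](C)=[O:1])=[CH2:7])cc1`, and what does the molecule on each side look like?

Start with what has to be made and what has to be broken: S9-C8 is the new bond on the product side, and O1-C7 is the bond that is gone from it.

The step drawn here, read from left to right, is a [3,3] rearrangement of an O-allylic thiono compound to the S-allylic thiolo compound, drawn as one step.

Let us read the molecules slowly, one at a time. On the left stands `[CH2:8]=[C:6]([CH2:7][O:1][C:2](C)=[S:9])c1ccc(C(C)=O)cc1`. Its benzene ring carries two substituents para to each other: an acetyl group and the carbon C6. C6 has no hydrogen. It is bonded to the ring, to C7 by a single bond, and to the terminal methylene carbon C8 by a double bond. C7 carries two hydrogens and is bonded to O1. O1 has two single bonds, one to C7 and one to C2. C2 bears a methyl group and is joined to S9 by a double bond, and S9 has no other partner.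

On the right stands `[CH2:7]=[C:6]([CH2:8][S:9][C:2](C)=[O:1])c1ccc(C(C)=O)cc1`, with the acetyl group and C6 para to each other on its benzene ring. Look at the carbon chain here: C7-C6 rises to a double bond and C6-C8 drops to a single bond. C7 is now the terminal methylene carbon, and C8 carries two hydrogens and is bonded to S9. Now look at C2, which bears its methyl group: C2-O1 rises to a double bond and S9-C2 drops to a single bond. O1 has no other partner, and S9 bridges C8 and C2 by two single bonds.

The comparison is of electronic energies in the gas phase; the two levels differ in how the energy is computed, not in the structures: the geometries are those of B3LYP-D3(BJ)/def2-SVP; reaction energies are differences between the reactant and the product, each at its lowest located minimum. At B3LYP-D3(BJ)/def2-SVP this step's reaction energy is -12.6 kcal/mol; at B3LYP-D3(BJ)/def2-TZVP it is -14.7 kcal/mol; the shift is -2.1 kcal/mol. Within the class, over 367 counted steps, the shift has its median at -2.3 kcal/mol; -2.7 kcal/mol to -1.8 kcal/mol holds eight of ten; this step, one of those counted, lies inside that span. For a further step of this class, its reaction energy at B3LYP-D3(BJ)/def2-SVP less 2.3 kcal/mol stands for the one at B3LYP-D3(BJ)/def2-TZVP; 0.5 kcal/mol is the margin (how far that span reaches from its median); what the margin covers is the shift's spread among the counted steps, not the error of either level. Applied to this step, the rule turns -12.6 kcal/mol into -14.9 kcal/mol (less 2.3 kcal/mol); at B3LYP-D3(BJ)/def2-TZVP the calculation gives -14.7 kcal/mol, a gap of 0.2 kcal/mol, inside the margin; without the median shift the two values lie 2.1 kcal/mol apart.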